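`[Cl:2][C:8][Cl:9].C[C:5](C)=[CH:1]C(=O)C(F)(F)F`

Two new bonds have to be made, C8-C5 and C8-C1, in the reaction `[Cl:2][C:8][Cl:9].C[C:5](C)=[CH:1]C(=O)C(F)(F)F>>C[C:5]1(C)[C@@:8]([Cl:2])([Cl:9])[C@H:1]1C(=O)C(F)(F)F`. As drawn, from left to right, this step is an addition of a singlet carbene to an alkene (cyclopropanation). The left side holds two separate molecules. One is dichlorocarbene, whose central atom C8 is neutral and carries two bonds only, both to chlorine. The other is an alkene that is also a trifluoromethyl ketone, and its double bond C5-C1 joins the two carbons that the carbene attacks. C5 bears two methyl groups. C1 bears one hydrogen and the carbonyl carbon of the ketone. The right side holds a single molecule, a dichlorocyclopropane with a three-membered carbon ring that carries the trifluoroacetyl group as a substituent. C8 is the atom common to both new bonds, and it has four bonds on the product side where it had two on the reactant side. C5-C1 drops to a single bond. No bond breaks outright, and no atom is lost: the product holds every atom of both starting molecules. C5 becomes a quaternary carbon. C1 becomes a stereocentre, drawn with one configuration. Geometries, harmonic frequencies and energies are all computed at B3LYP-D3(BJ)/def2-SVP in the gas phase; throughout this class two molecules become one; the two reaction energies told here are taken between the separate, relaxed molecules of the two sides, as the product side's energy less the reactant side's; free energies are for ideal gases at 298.15 K, each species at 1 atm. This step's reaction energy: -65.5 kcal/mol in electronic energy, -47.9 kcal/mol in free energy; the correction is +17.6 kcal/mol. +14.5 kcal/mol is the entropy term by itself: two freely moving molecules have become one, which trades translation and rotation for vibration; zero-point energy and thermal enthalpy make up the other +3.1 kcal/mol of the correction. Class aside, over 22,021 computed steps in which two molecules become one, none larger than 28 non-hydrogen atoms, the correction has a median of +18.1 kcal/mol, and four in five lie between +16.1 kcal/mol and +19.7 kcal/mol; for a step whose class is not counted, that gives: electronic reaction energy plus 18.1 kcal/mol, margin 2.0 kcal/mol. The margin is too narrow for some kinds of joining, though, whose correction is only about 15 kcal/mol. In this one class 134 steps are counted: median correction +16.7 kcal/mol, four fifths of them between +16.1 kcal/mol and +17.2 kcal/mol; the step told here stands over that range. To estimate the reaction energy in free energy of a further step of this class, add 16.7 kcal/mol to its electronic reaction energy and allow 0.6 kcal/mol (how far that range reaches from its median); it is the correction's spread that the margin measures: how accurate the reaction energy is at this level is another matter. For this step the coarser estimate is -47.4 kcal/mol, the computed value -47.9 kcal/mol: 0.5 kcal/mol away, inside the coarser rule's margin of 2.0 kcal/mol. The class's rule on this step: -65.5 kcal/mol plus 16.7 kcal/mol gives -48.8 kcal/mol, 0.9 kcal/mol from the computed -47.9 kcal/mol, outside the class's margin of 0.6 kcal/mol; here the coarser rule comes nearer.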